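The starting molecule is a formate ester of an imidic acid: a formyl group hangs on an oxygen, and the carbon below that oxygen also carries an imine nitrogen and a cyano group. `[H]/N=[C:3](/C#[N:1])[O:2][CH:5]=[O:4]>>[O+:4]#[C-:5].[NH-][C+:3]([C+]=[NH:1])[O-:2]` Carbon monoxide leaves and the formyl hydrogen ends up on the cyano nitrogen: N1-H5 forms, while C5-H5 and O2-C5 break. In the calculation, where the path ends, the product molecules lie side by side in one complex.

The IAO charges on the named atoms, at B3LYP-D3(BJ)/def2-SVP, in e, each at the reactant end of the path, at the transition state and at the product end: C3 0.32, 0.35, 0.38; N1 -0.16, -0.27, -0.20; H5 0.12, 0.26, 0.35; C5 0.40, 0.28, 0.15; O2 -0.31, -0.47, -0.51; O4 -0.35, -0.15, -0.17. O2 is the ester oxygen that links the formyl carbon C5 to the imidate carbon C3, and on the way to the transition state O2 has become more negative by 0.16 e: the largest such shift among the named atoms. O4 is the carbonyl oxygen of the formyl group, bonded to C5 alone and kept by the departing carbon monoxide, and on the way to the transition state O4 has become more positive by 0.20 e: the largest such shift among the named atoms. Of the whole shift in charge on the named atoms the larger part lies before the transition state.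

The Wiberg bond orders (IAO basis, at B3LYP-D3(BJ)/def2-SVP) of the bonds that change, again at the reactant end of the path, the transition state and the product end: N1-H5 0.00, 0.48, 0.86; C5-H5 0.89, 0.40, 0.00; O2-C5 0.98, 0.24, 0.03; C3-O2 1.00, 1.29, 1.48; C5-O4 1.93, 2.42, 2.52. Besides these computed changes, in the drawing the cyano triple bond to N1 drops to a double bond, and the imine double bond to C3 drops to a single bond. The synchronicity at the transition state is 0.88: it is counted only over the bonds that form or break (N1-H5, C5-H5 and O2-C5), not over those that only change their order, and 1 would mean that all of them have gone through the same share of their change in bond order. Two of the changing bonds end at the ester oxygen. Added up over the changing bonds that end at one atom, the Wiberg orders at the reactant end of the path, at the transition state and at the product end come to: O2 (O2-C5 and C3-O2): 1.98, 1.53, 1.51, at the transition state neither lowest nor highest by as much as 0.10. For this transfer of H5 with release of carbon monoxide the calculation finds a 48.6 kcal/mol barrier in electronic energy above the minimum at the reactant end of the path at ωB97M-V/def2-TZVP//B3LYP-D3(BJ)/def2-SVP in the gas phase.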